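`O=[C:3]1[CH2:5][C@@H:8](c2cccc(Cl)c2)[O:4]1`

On C8 of the drawn reactant sits a meta-chlorophenyl ring, and the neighbouring C5 bears two hydrogens, with the carbonyl carbon C3 on its other side: `O=[C:3]1[CH2:5][C@@H:8](c2cccc(Cl)c2)[O:4]1>>O=[C:3]=[O:4].Clc1cccc([CH:8]=[CH2:5])c1`. As drawn, from left to right, this step is a loss of carbon dioxide from a beta-lactone ([2+2] cycloreversion to an alkene).

The reactant, `O=[C:3]1[CH2:5][C@@H:8](c2cccc(Cl)c2)[O:4]1`, is a four-membered ring in which C5 links C3 to C8 and O4 links C8 back to C3. Besides the ring atoms and the aryl group, C8 holds one hydrogen, and it is drawn as a stereocentre. C3 carries the exocyclic carbonyl oxygen, unlabelled in the drawing, by a double bond. The product side holds two separate molecules. One is carbon dioxide, `O=[C:3]=[O:4]`, with C3 double-bonded to O4 and to the unlabelled oxygen. The other is meta-chlorostyrene, `Clc1cccc([CH:8]=[CH2:5])c1`, in which C8 and C5 make up the vinyl group and C5 is its terminal carbon. Two bonds break, C5-C3 and C8-O4. C5-C8 rises to a double bond, and O4-C3 rises to a double bond. No bond appears between atoms that are apart in the reactant. The stereo mark at C8 is absent from the product.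

Both levels are run on one set of geometries, from B3LYP-D3(BJ)/def2-SVP; the energies are electronic, in the gas phase; by reaction energy is meant the difference between the separate, relaxed molecules of the two sides. At M06-2X/def2-TZVP this step's reaction energy is -11.5 kcal/mol; at ωB97M-V/def2-TZVP it is -9.9 kcal/mol: the reaction energy shifts by +1.6 kcal/mol. For this class (172 counted steps), shifts run from +1.2 kcal/mol to +2.3 kcal/mol in eight cases of ten, with a median of +1.9 kcal/mol; this step, one of those counted, lies inside that span. With a further step of this class in hand, the class's rule gives that step's reaction energy at ωB97M-V/def2-TZVP as the one at M06-2X/def2-TZVP plus 1.9 kcal/mol; 0.7 kcal/mol is the margin, as far as that span reaches from the median; that margin is on the change of level alone. Worked on this step, -11.5 kcal/mol plus 1.9 kcal/mol makes -9.6 kcal/mol; the value computed at ωB97M-V/def2-TZVP is -9.9 kcal/mol, a gap of 0.3 kcal/mol, inside the margin.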